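How high is the barrier when the amide in this molecule turns about its carbon-nitrogen bond? Here is the drawing, and we can work from it together. `FC(c1[c:2]([cH:1]ccc1)[NH:4][C:3]([c:7]1sc(c2c(c(OC)ccc2c1)OC)=O)=[O:6])(F)F` Behind both energies and geometries stands a neural network potential named OrbMol v2. Start with the fused ring system. A benzene ring carries a pair of methoxy groups on neighbouring carbons, and fused to it is a second ring that holds a sulfur atom and a ring carbonyl, with the sulfur sitting between the carbonyl carbon and C7. The amide hangs from C7: C3 bears O6 and is bonded to N4, and N4 carries H4 and the aryl carbon C2. That aryl ring has a trifluoromethyl group on the carbon beside C2, and on the other flank of C2 stands C1 with its hydrogen. The step is a turn about the bond from carbon to nitrogen of an N-aryl amide. The drawing gives us the connections and leaves the shape open. Which group faces O6 at each end of the turn? Where do C2 and H4 go on the way over the top? Does C3-N4 stretch up there, and what happens to C3-C7? Does N4 stay flat at the top, or does it fold? Do the sulfur ring and the aryl ring hold still, or do they turn along? And how far above its start does the step end?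

Take the ends first. In the first minimum C2 stands on the side of O6, and in the second minimum H4 does. Now follow the substituents on N4 through the turn. The dihedral angle O6-C3-N4-C2 goes from about 0° through -65° at the saddle to about -155°. At the saddle point the torsion O6-C3-N4-H4 comes to 73°; it is about 175° in the first minimum and about 10° in the second minimum. At the saddle point C2 and H4 straddle the carbonyl plane and lean toward O6. Now the bonds. At the saddle point C3-N4 stands at 1.44 Å; it is 1.37 Å in the first minimum and 1.37 Å in the second minimum. C3-C7 comes to 1.48 Å in the transition state, against 1.50 Å in the first minimum and 1.50 Å in the second minimum. The sum of the three bond angles at N4 is 360° in the first minimum, about 345° in the transition state and 359° in the second minimum. Then the ring groups. A turn about C7-C3 comes with the motion. The group joined through N4-C2 turns as well. The tilt about N4-C2, counted from flat, reads about 25° in the transition structure, against about 20° in the first minimum and about 40° in the second minimum. OrbMol v2 approximates ωB97M-V/def2-TZVPD. Now for the climb itself. The measure is gas-phase electronic energy, from the first minimum. The turn meets a 13.7 kcal/mol barrier. A single starting conformer underlies the barrier. The step ends 3.3 kcal/mol above its start. The second minimum then faces a barrier of 10.4 kcal/mol for the way back. Only one of the two paths over the top was computed.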